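What does the transition state of `Clc1cccc([C:3]#[N+:7][O-:8])c1.C/[CH:6]=[CH:2]/C=O>>C[C@H:6]1[O:8][N:7]=[C:3](c2cccc(Cl)c2)[C@@H:2]1C=O` look like, and how high is its barrier?

The forecaster thought on seeing the structures that C3, N7 and O8 would add across the double bond of the other molecule in one concerted event. Let us start with what the drawing itself tells us. C3 carries the aryl ring with its chlorine, and it is joined to N7, which is joined to O8. C2 carries the aldehyde group, C6 carries the methyl group, and the two are joined by a double bond. C3-C2 forms, O8-C6 forms, and a ring of five atoms closes, with C3, N7, O8, C6 and C2 as its members. As drawn, from left to right, this step is a 1,3-dipolar cycloaddition of a nitrile oxide to an alkene. Partner A is `[O-:8][N+:7]#[C:3]c1cccc(Cl)c1`, which bears C3, N7 and O8, and partner B is `C/[CH:6]=[CH:2]/C=O`, which bears C2 and C6.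

Now for the forecaster's reasoning, step by step. The forecaster reasoned that the aldehyde group would pull electron density from the double bond of partner B. It expected partner A to supply electrons from its oxygen end. The forecaster thought that C6 would hold the largest share of the empty orbital. It argued that the methyl group on C6 and the polarity of the dipole would push C3 toward C2. The forecaster reasoned that this mismatch would keep the two new bonds out of step, with the carbon-carbon bond running ahead of the oxygen-carbon bond. It expected the O8-C6 distance at the transition state to exceed the C3-C2 distance. The forecaster reasoned that a barrier counted from the complex of the two partners would escape the entropy cost of bringing them together, and it guessed its figure on that footing. The forecaster pictured bond making as incomplete at the saddle point and the alkene as partly pyramidalized, so it expected a transition state midway along the path.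

With those expectations in view, we turn to the calculation. In the calculation, the path runs in one stage, and the saddle point carries a single imaginary frequency of 403i cm-1. The optimised structure has a C3-C2 distance of 2.24 Å at the transition state. The forecast of 2.20 Å for C3-C2 came out 0.04 Å too short, which counts as a hit. At the oxygen end of partner A, the same structure has an O8-C6 distance of 2.18 Å. The forecast of 2.45 Å for O8-C6 came out 0.27 Å too long. The guess that the O8-C6 distance would exceed the C3-C2 distance does not hold: O8-C6 is slightly the shorter of the two. In the finished ring we find a C3-C2 distance of 1.52 Å at the product end of the path and an O8-C6 distance of 1.46 Å.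

Now watch the atoms move over the saddle. Of the stretching of the two forming bonds in the imaginary mode, C3-C2 makes up 57%, and of the stretching of the two forming bonds in the imaginary mode, O8-C6 makes up 43%.

Next comes the look of the transition state. The bond orders are of Wiberg's kind, in the IAO basis and the charges are IAO charges, at B3LYP-D3(BJ)/def2-SVP. The bond order of C3-C2 at the transition state, 0.28, and that of O8-C6, 0.27, are about the same. The bonds inherited from the two partners stand at a bond order of 2.07 for C3-N7 at the transition state, a bond order of 1.50 for C2-C6 and a bond order of 1.38 for O8-N7. C3-C2 has made 29% of its change in bond order, and O8-C6 has made 30% of its change in bond order. At the transition state, O8-C6 and C3-C2 are about equally far along, and the two forming bonds have made 29% of their change in bond order on average at the transition state. The blind forecast that the transition state would be central does not hold: the saddle point is early.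

Last comes the energy. Unless something else is named, an energy here is a free energy (harmonic, 1 atm) at ωB97M-V/def2-TZVP on geometries from B3LYP-D3(BJ)/def2-SVP in the gas phase, and a barrier is counted from the complex of the two partners. The step as a whole comes with a -33.6 kcal/mol reaction energy in free energy (harmonic, 1 atm) between the minima at the two ends of the path at ωB97M-V/def2-TZVP//B3LYP-D3(BJ)/def2-SVP in the gas phase. How high is the climb? With the saddle point and the minima on both sides kept as optimised at B3LYP-D3(BJ)/def2-SVP, the barrier in free energy (harmonic, 1 atm) above the complex of the two partners in the gas phase comes to 18.0 kcal/mol at B3LYP-D3(BJ)/def2-SVP, 19.1 kcal/mol at B3LYP/6-31G(d), 16.1 kcal/mol at B3LYP-D3(BJ)/6-31G(d), 17.5 kcal/mol at PBE0-D3(BJ)/def2-SVP and 20.1 kcal/mol at ωB97M-V/def2-TZVP. The blind forecast of 16.0 kcal/mol for the barrier in free energy (harmonic, 1 atm) above the complex of the two partners at ωB97M-V/def2-TZVP//B3LYP-D3(BJ)/def2-SVP in the gas phase came out 4.1 kcal/mol too low.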